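What happens to the atoms in this step, and how far is its reaction energy corrected from one kind of energy to the other?

Look at what the drawing places at the reacting atoms: `C[C:5](C)=[O+:3][O-:8].FC(F)(F)c1cccc(C[OH:6])c1>>C[C:5](C)([O:3][OH:8])[O:6]Cc1cccc(C(F)(F)F)c1`.

As drawn, from left to right, this step is an addition of the O-H bond of a single water or alcohol molecule across a carbonyl oxide, computed in the gas phase.

The carbonyl oxide is `C[C:5](C)=[O+:3][O-:8]`: C5 carries two methyl groups and a double bond to O3, O3 bears the formal positive charge, and O8, bonded to O3 alone, bears the formal negative charge. The alcohol is `FC(F)(F)c1cccc(C[OH:6])c1`: O6 holds H6 and a methylene group, and that methylene group stands on a benzene ring with a trifluoromethyl group in the meta position. The product is one neutral molecule, `C[C:5](C)([O:3][OH:8])[O:6]Cc1cccc(C(F)(F)F)c1`.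

Two bonds are new on the product side. C5-O6 forms, joining the alcohol's oxygen to the carbon of the carbonyl oxide, and O8-H6 forms at the terminal oxygen. One bond is gone: O6-H6 breaks, the hydrogen H6 having passed from O6 to O8. C5-O3 drops to a single bond. The formal charges on O3 and O8 are absent from the product. O6 now links C5 to the methylene group, as an ether oxygen, and O8 ends a hydroperoxide group.

The geometries, the harmonic frequencies and the energies all come from one level, B3LYP-D3(BJ)/def2-SVP in the gas phase; both reaction energies are taken between the separate, relaxed molecules of the two sides, the reactant side's energy being taken off the product side's; in this class two molecules become one; each species counts as an ideal gas at 1 atm, 298.15 K.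

This step's reaction energy is -43.9 kcal/mol in electronic energy and -29.6 kcal/mol in free energy: a correction of +14.3 kcal/mol.

By itself the entropy term is +11.8 kcal/mol: of two molecules' translation and rotation only one molecule's is left in the product; zero-point energy and thermal enthalpy make up the other +2.5 kcal/mol of the correction.

Over 22,021 computed steps of every class in which two molecules become one (up to 28 non-hydrogen atoms), the corrections have their median at +18.1 kcal/mol; +16.1 kcal/mol to +19.7 kcal/mol holds four in five; without a class to go by, the estimate is the electronic reaction energy plus 18.1 kcal/mol, give or take 2.0 kcal/mol. That count is mostly of cycloadditions, though, and a whole class of any kind can lie outside its margin, often at about 15 kcal/mol.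

In this class by itself 95 steps are counted: a median correction of +15.4 kcal/mol, with four in five from +13.6 kcal/mol to +16.6 kcal/mol; the step told here stands inside that range.

The class's rule gives a further step's reaction energy in free energy as its electronic reaction energy plus 15.4 kcal/mol, give or take 1.8 kcal/mol (how far that range reaches from its median); what the margin covers is the correction's spread, not the error of a reaction energy.

Here the rule by the count of molecules yields -25.8 kcal/mol and the calculation -29.6 kcal/mol: a gap of 3.8 kcal/mol, outside that rule's margin of 2.0 kcal/mol.

With the class's median instead, -43.9 kcal/mol plus 15.4 kcal/mol makes -28.5 kcal/mol, 1.1 kcal/mol away from the computed -29.6 kcal/mol, inside the class's margin of 1.8 kcal/mol; of the two the class's rule lands nearer.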